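The forecaster could see the drawn structures and nothing of the calculation. It had the reactant `O=[C:5]1[CH2:6][C@@H:2](c2cccc(C(F)(F)F)c2)[O:8]1`, the two products `C=C=O` and `O=Cc1cccc(C(F)(F)F)c1`, the list of bonds that change, the level and the medium. It had no energy, no length and no bond order.

What do the drawings show? The reactant holds a four-membered ring of C5, C6, C2 and O8. C5 also carries a second oxygen as a carbonyl group, C6 is a methylene group, and C2 bears a hydrogen and an aryl ring with a trifluoromethyl group. Two ring bonds break, C6-C2 and O8-C5, so one molecule becomes two. C6-C5 rises to a double bond in the ketene, and C2-O8 rises to a double bond in the aldehyde.

How hard should this be? The forecaster reasoned that two single bonds would be lost without much new stabilisation in return. It reasoned that opening the small ring would help but could not pay for that loss. The forecaster argued that the trifluoromethyl group should nudge the barrier upward by disfavouring positive character at C2.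

Which ring bond should be stretched the further? The forecaster expected that to be C6-C2. It reasoned that C6 would then hold negative charge next to the acyl group. The forecaster thought that C2 would hold positive charge that O8 and the aryl ring could spread out. Positive charge on C5 with negative charge on O8 was thought to be less comfortable. Hence O8-C5 should lengthen to a lesser degree.

Where on the path should the saddle point lie? The forecaster expected it roughly midway between reactant and products.

Now the energies. Energies are given in electronic energy at ωB97M-V/def2-TZVP//B3LYP-D3(BJ)/def2-SVP in the gas phase, unless something else is named, and a barrier is counted from the minimum at the reactant end of the path. The step as a whole has a reaction energy in electronic energy between the minima at the two ends of the path at ωB97M-V/def2-TZVP//B3LYP-D3(BJ)/def2-SVP in the gas phase that comes to 24.2 kcal/mol. For the climb itself the calculation gives a 53.9 kcal/mol barrier in electronic energy above the minimum at the reactant end of the path at ωB97M-V/def2-TZVP//B3LYP-D3(BJ)/def2-SVP in the gas phase. The blind forecast of 52.0 kcal/mol for the barrier in electronic energy above the minimum at the reactant end of the path at ωB97M-V/def2-TZVP//B3LYP-D3(BJ)/def2-SVP in the gas phase lies 1.9 kcal/mol under the calculated value and counts as a hit.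

Next comes the carbon-carbon bond of the ring. The optimised structures have C6-C2 at 1.55 Å at the reactant end of the path and C6-C2 at 2.41 Å at the transition state. The forecast of 2.20 Å for C6-C2 is 0.21 Å shorter than the calculated value.

The carbon-oxygen bond of the ring is the other one to settle. The computed geometries show O8-C5 at 1.37 Å at the reactant end of the path and O8-C5 at 1.61 Å at the transition state. The forecast of 1.80 Å for O8-C5 is 0.19 Å longer than the calculated value.

Bond orders come in here: by bond order is meant the Wiberg bond order in the IAO basis, by charge the IAO charge, at B3LYP-D3(BJ)/def2-SVP. How far have the four changing bonds come at the saddle point? The two ring bonds that break carry a bond order of 0.32 for C6-C2 at the transition state and a bond order of 0.61 for O8-C5. The remaining ring bonds carry a bond order of 1.35 for C6-C5 and a bond order of 1.33 for C2-O8. C6-C2 stands at 68% of its change in bond order, and O8-C5 stands at 42% of its change in bond order. The two breaking bonds have made 55% of their change in bond order on average, with a synchronicity of 0.77 at the transition state. Along the path the bonds change in one stage.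

The remaining question is the position of the saddle point on the path. The blind forecast that the transition state would be central holds: the transition state is central.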